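Question: which bonds change in `C/[N:1]=[N+:6](\C)[N-:7]c1ccc(Br)cc1.C[C:8]#[CH:4]>>C[N:1]1[N:6](C)[N:7](c2ccc(Br)cc2)[C:8](C)=[CH:4]1`, and how high is the barrier of this step?

Answer: the ring in which the bonds change is the ring of five reacting atoms at the transition state, N1, N6, N7, C8 and C4. Three of these atoms come from the nitrogen chain of `C/[N:1]=[N+:6](\C)[N-:7]c1ccc(Br)cc1` and two from the triple bond of the alkyne `[CH:4]#[C:8]C`. In the chain, N1 carries a methyl group and is drawn double-bonded to N6; N6 carries the second methyl group and the formal plus charge; N7 carries the para-bromophenyl group and the formal minus charge. N6-N7 is drawn as a single bond on both sides of the reaction. In the alkyne, C4 is the terminal carbon and carries hydrogen, while C8 carries the methyl group. The ends of the chain are N1 and N7, and the ends of the triple bond are C4 and C8, so two new bonds close the chain and the alkyne into one ring. As drawn, N1-C4 forms and N7-C8 forms. The methyl-bearing nitrogen N1 thus ends up on the terminal carbon, and the aryl-bearing nitrogen N7 on the methyl-bearing carbon. N1-N6 drops to a single bond and C4-C8 drops to a double bond. No drawn bond breaks. In the product `C[C:8]1=[CH:4][N:1](C)[N:6](C)[N:7]1c1ccc(Br)cc1` each of the three ring nitrogens has three single bonds, the formal charges are gone, and the one double bond of the five-membered ring is C4-C8.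

Each number in a solvent rests on single points at the gas-phase geometries, in electronic energy at B3LYP-D3(BJ)/def2-SVP, and is set against the gas phase; the barrier is counted from the complex of the two partners; up to 0.5 kcal/mol counts as about the same. The calculation gives this step a barrier of 21.5 kcal/mol in the gas phase. The conductor-like model raises the barrier by 0.8 kcal/mol in acetonitrile and raises it by 0.4 kcal/mol in toluene: the second counts as about the same as in the gas phase. SMD raises the barrier by 0.4 kcal/mol in acetonitrile and raises it by 0.1 kcal/mol in toluene: both count as about the same as in the gas phase. The conductor-like model and SMD lie within 0.5 kcal/mol of each other in the barrier, for each solvent. By charge is meant the IAO charge. The labelled atoms are N1, N6 and N7 of the nitrogen chain and C4 and C8 of the triple bond as drawn: N1-C4 and N7-C8 form, N1-N6 drops to a single bond and C4-C8 drops to a double bond. Signs aside, the labelled atoms bear 0.25 e less charge at the transition state than at the reactant end of the path. Take 100 steps computed alike whose labelled atoms bear over 0.10 e less charge, signs aside, at the transition state: acetonitrile in the conductor-like model lowers the barrier in 31 of them, leaves it about the same in 35 and raises it in 34; this step is among the 34 with the higher barrier; in SMD acetonitrile leaves this step's barrier about the same.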